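`C[C@@H:5]([OH:2])[C@@H:4](O)[O:6]N`

Which bonds between C4, C5, O2 and O6 have to be made and broken in `C[C@@H:5]([OH:2])[C@@H:4](O)[O:6]N>>C[C@H:5]([O:6]N)[CH:4](O)[OH:2]`? The steps of one class all share one pattern of changing bonds between the same elements; in this step two carbon-oxygen bonds form and two carbon-oxygen bonds break; the members are steps that start from one molecule, taken from two public data sets and computed anew. For the class it counts which bonds change and which of them share an atom, nothing else in the molecule; no member has more than 9 non-hydrogen atoms.

Start with the reactant, and count along its chain of three carbons: a methyl group, then C5, then C4. The two reacting carbons are neighbours, joined by a single bond, and each holds one of the two reacting oxygens. C5 carries the methyl group, one hydrogen and the hydroxyl group of O2. C4 carries one hydrogen, a second hydroxyl group and O6. What sits on O6? An amino nitrogen with two hydrogens, and you can call the whole unit on C4 an aminooxy group. Now to the answer to your opening question. C4-O2 forms and C5-O6 forms. C4-O6 breaks and C5-O2 breaks. Where do you find all four bonds at once? At the saddle point, where C4, O2, C5 and O6 form a ring of four atoms. What is new in the product? C4 now bears two hydroxyl groups and one hydrogen, and C5 bears the aminooxy group through O6. The reactant as drawn has a stereo mark on C4 and on C5; the product as drawn has one on C5 alone.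

Both barriers count from the minimum at the reactant end of the path, at B3LYP-D3(BJ)/def2-SVP in the gas phase, with geometries and harmonic frequencies of that level; in this class one molecule passes through the saddle point. The energy that vibrations keep at absolute zero, the zero-point energy, differs between starting point and saddle point: that difference is added to the electronic barrier. This step's barrier goes from 76.2 kcal/mol in electronic energy to 73.1 kcal/mol with zero-point energy: by -3.1 kcal/mol. 127 steps of the class are counted: their median correction is -3.4 kcal/mol, and four of five run from -4.2 kcal/mol to -2.8 kcal/mol; this step's correction lies inside that range. An estimate for a further step of the class: its electronic barrier with 3.4 kcal/mol taken off, give or take 0.8 kcal/mol; at least four counted steps in five bear that out. Checked on this step itself: 72.8 kcal/mol from the rule, 73.1 kcal/mol from the calculation, a distance of 0.3 kcal/mol, inside the margin.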